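Take the reaction as drawn, `C[C:2]([CH-:4][N+:3](c1ccncc1)=[CH2:5])=[C:6](C)[CH3:8]>>C/[C:2](=[CH:4]/[N:3](c1ccncc1)[CH3:5])[C:6](C)=[CH2:8]`, and begin with the groups at its reacting atoms. As drawn, from left to right, this step is a [1,6] shift of hydrogen from a methyl group, cis to the dipole on the far carbon of the vinyl group, to the methylene end of a vinyl azomethine ylide, giving an N-methyl-1-aminodiene. What do you find where the hydrogen starts? C8 is a methyl carbon on C6, and C6 carries a second methyl group and is double-bonded to C2. And at the receiving end? C5 is a methylene carbon double-bonded to N3, which bears the formal positive charge and a pyridine ring joined through the ring carbon opposite its nitrogen. Between N3 and C2 stands C4, a carbon with one hydrogen and the formal negative charge; C2 carries a methyl group of its own. Now read the product side. You have a molecule with no formal charges: H8 passes from C8 to C5, H8-C5 is the new bond, and H8-C8 is lost. C5 is now a methyl group on N3, and N3-C5 drops to a single bond. What of the carbon chain? C2-C4 rises to a double bond, C8-C6 rises to a double bond, and C6-C2 drops to a single bond. C8 is now a methylene end on C6. Both levels are run on one set of geometries, from B3LYP-D3(BJ)/def2-SVP; by reaction energy is meant the difference between the reactant and the product, each at its lowest located minimum; the comparison is of electronic energies in the gas phase. At M06-2X/def2-TZVP this step's reaction energy is -34.6 kcal/mol; at ωB97M-V/def2-TZVP it is -35.5 kcal/mol; the shift is -0.9 kcal/mol. Within the class, over 127 counted steps, the shift has a median of -1.7 kcal/mol, eight of ten from -2.6 kcal/mol to -1.0 kcal/mol; this step is among those counted and lies over that span. As to a further step of the class, take 1.7 kcal/mol off its reaction energy at M06-2X/def2-TZVP to estimate the one at ωB97M-V/def2-TZVP, with a margin of 0.9 kcal/mol (how far that span reaches from its median); it is the shift's spread that the margin measures: how near either level comes to the true value is another matter; 0.9 kcal/mol of margin on a median of 1.7 kcal/mol is more than half: what carries to a further step is the direction of the shift more than its size. Worked on this step, -34.6 kcal/mol less 1.7 kcal/mol makes -36.3 kcal/mol, where ωB97M-V/def2-TZVP gives -35.5 kcal/mol, 0.8 kcal/mol away, inside the margin; if the 1.7 kcal/mol is left out, the gap comes to 0.9 kcal/mol; a step beyond the span's end nearer the median can still lie inside the margin, which is the span's longer side.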